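`Brc1ccc([C:3]2=[CH:8][CH2:9][C:6](=[O:2])[CH2:7]2)cc1`

C9-C6 and C7-C6 have to break in `Brc1ccc([C:3]2=[CH:8][CH2:9][C:6](=[O:2])[CH2:7]2)cc1>>[O+:2]#[C-:6].Brc1ccc([C:3]([CH:8]=[CH2:9])=[CH2:7])cc1`, but what else changes between the two sides, and what is each molecule?

The step drawn here, read from left to right, is a cheletropic loss of carbon monoxide from a cyclic ketone to a diene.

Start on the left, with the single molecule `[O:2]=[C:6]1[CH2:9][CH:8]=[C:3](c2ccc(Br)cc2)[CH2:7]1`, a five-membered cyclic ketone with one carbon-carbon double bond in its ring. The carbonyl carbon is C6, double-bonded to O2, and its two ring bonds run to C9 and C7. Both of those bonds are gone on the right, and C6 departs with O2 as carbon monoxide, `[C-:6]#[O+:2]`. That small molecule is drawn with C6-O2 as a triple bond, a formal positive charge on O2 and a formal negative charge on C6. No pair of atoms that stood apart on the left is bonded on the right: what is new lies in bonds already present. C3-C7 rises to a double bond. C9-C8 rises to a double bond as well. C8-C3 drops to a single bond. The carbons C7, C3, C8 and C9 now make up an open chain, the diene `[CH2:9]=[CH:8][C:3](=[CH2:7])c1ccc(Br)cc1`. The para-bromophenyl group sits at C3, which carries no hydrogen, and C8 bears one hydrogen. C7 and C9 are the methylene ends of the diene.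

Energies, geometries and harmonic frequencies alike come from B3LYP-D3(BJ)/def2-SVP, gas phase; throughout this class one molecule becomes two; each reaction energy is the difference between the separate, relaxed molecules of the two sides: what the product side has, less what the reactant side has. A correction of -4.0 kcal/mol leads from this step's reaction energy of 32.0 kcal/mol in electronic energy to 28.0 kcal/mol with zero-point energy. The correction is a change in zero-point energy, the energy that every vibration keeps even at absolute zero: two molecules made from one have fewer vibrations together than the one had. Leaving the class aside and counting all 8,144 computed steps in which one molecule becomes two, none larger than 24 non-hydrogen atoms, the middle one of the corrections is -3.8 kcal/mol; four in five stay between -5.0 kcal/mol and -2.4 kcal/mol; a step of an unknown class can go by this: take 3.8 kcal/mol off its electronic reaction energy, give or take 1.4 kcal/mol. The 454 steps counted for this class have their median correction at -4.1 kcal/mol, and four in five of the corrections lie between -4.3 kcal/mol and -3.8 kcal/mol; this step lies inside that range. The finer rule puts the reaction energy with zero-point energy of a further step of the class at its electronic reaction energy less 4.1 kcal/mol, margin 0.3 kcal/mol, as far as that range reaches from the median; the two margins come from how far the corrections scatter; the error of the level itself is in neither. For this step the count of molecules alone leads to 28.2 kcal/mol, the calculation to 28.0 kcal/mol: a gap of 0.2 kcal/mol, inside the count's margin of 1.4 kcal/mol. By the class's rule the estimate is 32.0 kcal/mol less 4.1 kcal/mol, or 27.9 kcal/mol: a gap of 0.1 kcal/mol to the computed 28.0 kcal/mol, inside that rule's margin of 0.3 kcal/mol; of the two the class's rule lands nearer. On the same geometries the more reliable ωB97M-V/def2-TZVP gives this step an electronic reaction energy of +26.2 kcal/mol.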